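Question: which bonds change in each of the two reactions drawn next, where are the two alike and where are they unlike, and what does the calculation find for each of them?

`N[c:2]1[c:8](O)[cH:1][nH][c:4]1O>>N[C:2]1=[C:8](O)[CH:1]2N[C:4]12O` is the first reaction and `c1c[cH:6][nH:9][n:5]1>>C1=[N:5][NH2+:9][C-:6]=C1` is the second reaction.

The first reaction starts from a pyrrole, `N[c:2]1[c:8](O)[cH:1][nH][c:4]1O`. Its ring has five members, four carbons and one nitrogen, and the nitrogen carries a hydrogen. Three of the four ring carbons bear a group with a heteroatom. C2 bears the amino group, C8 bears a hydroxyl group, and C4, which stands next to the ring nitrogen, bears the other hydroxyl group. C1, the other neighbour of the ring nitrogen, bears a hydrogen. One new bond is drawn in the product `N[C:2]1=[C:8](O)[CH:1]2N[C:4]12O`: C4-C1 forms, across the ring, between the two carbons that flank the nitrogen. No bond breaks. C4-C2 drops to a single bond, C8-C1 drops to a single bond, and C8-C2 rises to a double bond. The product is therefore bicyclic. A ring of four carbons, with one double bond, shares an edge with a ring of three members that holds the nitrogen. The shared edge is C4-C1, the new bond. The amino group, both hydroxyl groups and every hydrogen stay on the atoms that held them at the start. Six bonds to hydrogen can be counted on either side of the arrow: two in the amino group, one in each hydroxyl group, one on the ring nitrogen and one on C1.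

The level is ωB97M-V/def2-TZVP on geometries from B3LYP-D3(BJ)/def2-SVP in the gas phase throughout; each barrier is counted from the minimum at the reactant end of the path. Temperature 298.15 K; zero-point and thermal terms from a frequency calculation at B3LYP-D3(BJ)/def2-SVP. The first reaction's barrier in kcal/mol: electronic energy 82.8; with zero-point energy 81.0; enthalpy 80.7; free energy (harmonic, 1 atm) 81.0; free energy (low modes after Grimme, 1 M) 81.1.

The second reaction starts from pyrazole itself, `c1c[cH:6][nH:9][n:5]1`. Again the ring has five members, here three carbons and two nitrogens that stand next to each other, and it bears no group other than hydrogen. N9 carries a hydrogen of its own, N5 carries none, and C6, the carbon joined to N9, carries H6. Four bonds to hydrogen can be counted: three on carbon and one on nitrogen. H6 moves from C6 to its neighbour N9: C6-H6 breaks and N9-H6 forms. The ring skeleton is kept in the product `C1=[N:5][NH2+:9][C-:6]=C1`. N9 now holds two hydrogens and is drawn with a positive formal charge; C6 holds none and is drawn with a negative formal charge, with a double bond to the next carbon. The molecule as a whole stays neutral. C6, H6 and N9 are the three named atoms that form a ring at the saddle point, and N5, the fourth named atom, stands outside it.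

The second reaction's barrier in kcal/mol: electronic energy 87.7; with zero-point energy 84.1; enthalpy 84.1; free energy (harmonic, 1 atm) 84.1; free energy (low modes after Grimme, 1 M) 84.1. A move of the standard state from 1 atm to 1 M changes neither free-energy barrier: one species goes in and one saddle point comes out in each reaction. The low modes' treatment after Grimme moves the first reaction's barrier by +0.1 and the second's by 0.0 kcal/mol in the last step, apart from the standard state.

Read off the drawings, the two reactions have several things in common. Each begins with a five-membered ring that holds a nitrogen bearing hydrogen, each is a rearrangement within one molecule, and each gives an isomer of what went in. They also part in several ways. The pyrrole bears three groups and the pyrazole bears none. The pyrrole product has two rings where there was one, and it is drawn free of formal charges; the pyrazole product keeps its one ring and is drawn with a pair of opposite formal charges. In the pyrrole the new bond joins two carbons and nothing is cut; in the pyrazole one bond to hydrogen is cut and another is made.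

On the atoms involved, in the second reaction a hydrogen is among the atoms whose bonds form or break, in the first reaction none is; both start from one molecule and end as one. Beside other rearrangements that leave every hydrogen in place, the first reaction's zero-point step, -1.8 kcal/mol, lies between the first and the last tenth of the 5,257 reactions from one molecule with no hydrogen among the atoms whose bonds form or break: median -1.9, first and last tenth -3.3 and -0.8 kcal/mol. Shifts of the H6 kind have a company of their own: among the 624 reactions from one molecule, where a hydrogen goes from carbon to nitrogen, the zero-point step has a median of -3.9 and its first and last tenth at -4.9 and -3.1 kcal/mol: the second reaction's, -3.6 kcal/mol, lies between these two tenths. Pyrazole and pyrrole can be put next to each other directly: adding zero-point energy moves the second reaction's barrier by -3.6 and the first reaction's by -1.8 kcal/mol: the second reaction's step is the lower by 1.8 kcal/mol. Counting the bonds to hydrogen off the drawings gives six for the pyrrole and four for the pyrazole, and above 2,500 cm-1 the first reaction has six modes in the reactant and six at the saddle point, the second four and three; in both the first count equals the number of bonds to hydrogen atoms. C6-H6, the bond that breaks in the pyrazole, is one of its four bonds to hydrogen, and of the two zero-point steps the modes above 2,500 cm-1 give -0.6 in the first reaction and -4.9 kcal/mol in the second, 4.3 kcal/mol apart, the lower in the second reaction; all other modes together give -1.2 in the first and +1.3 kcal/mol in the second. For a pyrazole that passes a hydrogen along and a pyrrole that joins two ring carbons, as in 79 of 100 pairs of this kind, the reaction with a hydrogen among the atoms whose bonds form or break has the lower zero-point step. The modes above 2,500 cm-1 are the stretches of the bonds to hydrogen; in the second reaction the one such bond that breaks has no stretch of that kind at the saddle point: it has become the motion over the barrier, which carries no zero-point energy: so the second reaction's barrier with zero-point energy falls. Ring closure and hydrogen shift now stand side by side: in electronic energy the second reaction's barrier is the higher by 4.9 kcal/mol, in free energy (low modes after Grimme, 1 M) by 3.0 kcal/mol: the gap has shrunk by 1.9 kcal/mol.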